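`C[Si](C)(C)[C@H:7]1[CH:5]=[CH:8][O:9]1>>C[Si](C)(C)/[CH:7]=[CH:5]/[CH:8]=[O:9]`

`c1ccc([C@H:7]2[CH:5]=[CH:8][O:9]2)nc1>>c1ccc(/[CH:7]=[CH:5]/[CH:8]=[O:9])nc1`

One class holds both reactions shown: taken from left to right as drawn, either one is a four-electron ring opening of a 2H-oxete.

The trimethylsilyl member and the 2-pyridyl member share one core. On the left-hand side of each stands a four-membered ring of three carbons and one oxygen, with one carbon-carbon double bond inside it and one substituent on the saturated ring carbon. On the right-hand side of each stands an open chain with an aldehyde at one end and the substituent at the other. The labels run alike in both drawings: C7 is the saturated ring carbon, bonded to O9 and C5, and C8 is bonded to O9 and double-bonded to C5. Across the arrow, O9-C7 breaks. C5-C7 rises to a double bond, O9-C8 rises to a double bond, and C8-C5 drops to a single bond.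

The one thing changed from one member to the other is the group on C7. In the trimethylsilyl member, a silicon bearing three methyl groups is bonded to C7. In the 2-pyridyl member, a pyridine ring is bonded to C7 through the ring carbon next to its nitrogen. On the left-hand side that group stands directly on C7, an atom whose bonds change; on the right-hand side it stands on the same C7, at the end of the chain opposite O9.

The reaction energies compared come from the single level B3LYP-D3(BJ)/def2-SVP, for the gas phase; which member has the lower, that is the more negative, reaction energy is said only for differences above 1.0 kcal/mol; reactants and products keep the structures optimised at B3LYP-D3(BJ)/def2-SVP, where their harmonic frequencies are computed as well; for both members the reaction energy is taken between the reactant and the product, each at its lowest located minimum, right-hand side less left-hand side; each free energy is that of ideal gases at 1 atm and 298.15 K.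

Taken in electronic energy, the reaction energy is -30.5 kcal/mol in the trimethylsilyl member's case and -33.3 kcal/mol in the 2-pyridyl member's; the difference comes to 2.8 kcal/mol, and the lower value belongs to the 2-pyridyl member.

The reaction energies in free energy are -31.7 kcal/mol (the trimethylsilyl member) and -34.2 kcal/mol (the 2-pyridyl member): a difference of 2.5 kcal/mol, and the 2-pyridyl member lies lower.

Run the 2-pyridyl member's reaction forwards and the trimethylsilyl member's backwards, on paper: the energy of that exchange is the 2-pyridyl member's reaction energy less the trimethylsilyl member's.

The step from electronic energy to free energy changes the reaction energy of the trimethylsilyl member by -1.2 kcal/mol and that of the 2-pyridyl member by -0.9 kcal/mol: the difference goes from -2.8 kcal/mol to -2.5 kcal/mol, a change of 0.3 kcal/mol.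

For this class the count runs over 368 pairs, which draw on 264 reactions: the median shift of a reaction energy is 1.4 kcal/mol in size, the median change of a difference 0.4 kcal/mol; eight in ten differences change by 0.7 kcal/mol or less; for the 303 pairs that can be ranked in electronic energy, the ranking in free energy is the same in 290, reversed in none and too close to call in 13; this pair is part of that count.

In the case of one more pair from this class, the difference in electronic energy serves as the estimate in free energy, to within 0.7 kcal/mol eight times out of ten; in 290 of the 303 ranked pairs the lower member stays the same; for a single reaction energy the median shift is 1.4 kcal/mol, two times the difference's 0.4 kcal/mol or more; the accuracy of the harmonic treatment is not what these counts test.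

This pair: a change of 0.3 kcal/mol in the difference, within the 0.7 kcal/mol that covers eight pairs in ten; the ranking is the same both times: the 2-pyridyl member lies lower in electronic energy and in free energy.

How often such an estimate holds was counted on some computed cases of the class; for further cases it may hold less often.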